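The azide `Clc1cccc([N:3]=[N+:7]=[N-:5])c1` carries a chlorophenyl ring on N3, the nitrogen at one end of its three-atom chain. N7 in the middle bears the formal positive charge, and the terminal N5 bears the formal negative charge and no substituent. The alkyne `c1cc([C:1]#[CH:6])co1` has a furan ring on C1, and C6 at the other end of the triple bond carries a hydrogen.

A ring can close across these two molecules in two ways, and each way joins both ends of the azide chain to the two alkyne carbons. One way is drawn as `Clc1cccc([N:3]=[N+:7]=[N-:5])c1.c1cc([C:1]#[CH:6])co1>>Clc1cccc(-[n:3]2[n:7][n:5][cH:6][c:1]2-c2ccoc2)c1`. Here N3-C1 and N5-C6 form, and in the product `Clc1cccc(-n2nncc2-c2ccoc2)c1` the carbon with the furan ring stands next to the nitrogen with the chlorophenyl ring. This way goes by the name substituted carbon at substituted nitrogen. The other way, substituted carbon at terminal nitrogen, is drawn as `Clc1cccc([N:3]=[N+:7]=[N-:5])c1.c1cc([C:1]#[CH:6])co1>>Clc1cccc(-[n:3]2[n:7][n:5][c:1](-c3ccoc3)[cH:6]2)c1`. Here N3-C6 and N5-C1 form, and in `Clc1cccc(-[n:3]2[cH:6][c:1](-c3ccoc3)[n:5][n:7]2)c1` C1 with its furan ring is bonded to the unsubstituted N5, while C6 with its hydrogen is bonded to N3. Both products contain a five-membered ring of three nitrogens and two carbons.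

The forecaster reasoned that each path would form its two bonds in one concerted step. It thought that the two rings would have to twist out of plane at the transition state of the path that brings them next to each other. The forecaster argued that the other path would keep these two groups apart. The forecaster assumed that the furan ring would act as an electron-donating substituent, and that the filled pi orbital of the alkyne would meet the empty pi orbital of the azide. The larger lobes were expected on C6 in the filled orbital and, mistakenly, on N3 in the empty one, which in an azide has its larger lobe on the terminal nitrogen, here N5. The chlorine was expected to sharpen the supposed preference by lowering the empty orbital slightly. On the forecaster's mistaken premise, matching the lobes should pair C6 with N3 and C1 with N5. The forecaster expected that both factors would point toward the substituted carbon at terminal nitrogen path, and that this path would have the lower barrier. It guessed a definite size for the gap between the two barriers.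

Unless something else is named, an energy here is an electronic energy at ωB97M-V/def2-TZVP on geometries from B3LYP-D3(BJ)/def2-SVP in the gas phase and a barrier is counted from the separated molecules. On the ordering of the two paths, the blind forecast that the substituted carbon at terminal nitrogen path would have the lower barrier does not hold: the barrier in electronic energy above the separated molecules at ωB97M-V/def2-TZVP//B3LYP-D3(BJ)/def2-SVP in the gas phase on the substituted carbon at substituted nitrogen path, 18.7 kcal/mol, is lower than that on the substituted carbon at terminal nitrogen path, 20.0 kcal/mol. The blind forecast of 1.5 kcal/mol for the gap by which the substituted carbon at terminal nitrogen path would lie below the other, both barriers taken in electronic energy above the separated molecules at ωB97M-V/def2-TZVP//B3LYP-D3(BJ)/def2-SVP in the gas phase, came out 2.8 kcal/mol too large.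

The geometry of each transition state comes next. Bond orders are Wiberg bond orders in the IAO basis, at B3LYP-D3(BJ)/def2-SVP. The reacting atoms on the way to `Clc1cccc(-[n:3]2[n:7][n:5][cH:6][c:1]2-c2ccoc2)c1` form a ring of five atoms at the transition state. That saddle point shows lengths of 2.33 Å for N3-C1 and 2.06 Å for N5-C6 at the transition state of the substituted carbon at substituted nitrogen path. Of the two new bonds, N3-C1 stands at 17% of its change in bond order, and N5-C6 stands at 27% of its change in bond order.

The saddle point on the way to `Clc1cccc(-[n:3]2[cH:6][c:1](-c3ccoc3)[n:5][n:7]2)c1` has lengths of 2.19 Å for N3-C6 and 2.19 Å for N5-C1 at the transition state of the substituted carbon at terminal nitrogen path. In the calculation, N3-C6 stands at 22% of its change in bond order, and N5-C1 stands at 23% of its change in bond order.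

With both transition states in view, the barrier in electronic energy above the separated molecules at ωB97M-V/def2-TZVP//B3LYP-D3(BJ)/def2-SVP in the gas phase of the substituted carbon at terminal nitrogen path lies 1.3 kcal/mol above that of the substituted carbon at substituted nitrogen path. The substituted carbon at substituted nitrogen path is favoured over the substituted carbon at terminal nitrogen path, of the paths computed.

What sets the two saddle points apart in shape? N3-C1 at the transition state of the substituted carbon at substituted nitrogen path, 2.33 Å, is longer than N5-C6, 2.06 Å. N3-C6 at the transition state of the substituted carbon at terminal nitrogen path, 2.19 Å, and N5-C1, 2.19 Å, are about the same, and N5-C1 and N3-C6 are about equally far along at the transition state of the substituted carbon at terminal nitrogen path. As for the position of the saddle points along the paths, the transition state is early in both paths.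

Turning to the two products, the reaction energy in electronic energy between the separate, relaxed molecules of the two sides at ωB97M-V/def2-TZVP//B3LYP-D3(BJ)/def2-SVP in the gas phase on the substituted carbon at substituted nitrogen path, -70.8 kcal/mol, and that on the substituted carbon at terminal nitrogen path, -71.6 kcal/mol, are about the same. One further pair of barriers remains, from the method that supplied the geometries. The barrier in electronic energy above the separated molecules at B3LYP-D3(BJ)/def2-SVP in the gas phase on the substituted carbon at substituted nitrogen path, 12.0 kcal/mol, is lower than that on the substituted carbon at terminal nitrogen path, 14.1 kcal/mol.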